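`Cl[C:6]#[N+:3][O-:8].C[C:7](c1ccc(OC(F)(F)F)cc1)=[S:9]>>C[C@:7]1(c2ccc(OC(F)(F)F)cc2)[O:8][N:3]=[C:6](Cl)[S:9]1`

`[CH:6]#[N+:3][O-:8].C[C:7](c1ccc(OC(F)(F)F)cc1)=[S:9]>>C[C@@:7]1(c2ccc(OC(F)(F)F)cc2)[O:8][N:3]=[CH:6][S:9]1`

The two reactions drawn here belong to one class: read from left to right, each is a 1,3-dipolar cycloaddition of a nitrile oxide to a thiocarbonyl group.

The thiocarbonyl partner is identical in both reactions. Its C7 carries a methyl group, a benzene ring with a trifluoromethoxy group in the para position, and a double bond to S9. The other partner in each case is a nitrile oxide, a three-atom unit in which C6 is triply bonded to N3. N3 bears a formal positive charge, and O8, singly bonded to N3, bears a formal negative charge.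

The bond changes are the same for the chloro member and the hydrogen member. Two bonds form: C6-S9 joins the carbon end of the nitrile oxide to the sulfur, and O8-C7 joins its oxygen end to the thiocarbonyl carbon. S9-C7 drops to a single bond. C6-N3, triple in the reactant, is drawn double in the product. No atom leaves, and each reaction joins two molecules into one.

The one group that is changed is the substituent on C6: chlorine in the chloro member, hydrogen in the hydrogen member. It sits directly on a reacting atom. C6 is one end of the new bond C6-S9. Each product is a ring of five atoms, running C7, O8, N3, C6, S9 and back to C7, and the substituent remains on C6.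

Two barriers that lie 1.0 kcal/mol or less apart count as too close to call; a barrier means, for both members, the height above the separated molecules; no structure is optimised anew for either level: the geometries are those of B3LYP-D3(BJ)/def2-SVP; electronic energy and the gas phase hold for every barrier here.

The chloro member's barrier stands at 5.0 kcal/mol and the hydrogen member's at 8.6 kcal/mol at M06-2X/def2-TZVP: the two lie 3.6 kcal/mol apart, and the chloro member has the lower barrier.

At ωB97M-V/def2-TZVP one finds a barrier of 2.3 kcal/mol for the chloro member and of 6.6 kcal/mol for the hydrogen member; between the two lies a gap of 4.3 kcal/mol, the chloro member being the lower.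

Set against M06-2X/def2-TZVP, ωB97M-V/def2-TZVP moves the chloro member's barrier by -2.7 kcal/mol and the hydrogen member's by -2.0 kcal/mol; the gap, the hydrogen member's barrier less the chloro member's, goes from +3.6 kcal/mol to +4.3 kcal/mol: a move of 0.7 kcal/mol.

With 50 pairs of 46 reactions of this class counted, barriers move by 2.2 kcal/mol in the median, gaps by 0.3 kcal/mol, each taken without its sign; in eight of ten pairs the gap moves by 0.7 kcal/mol at most; of the 31 pairs whose gap is called at M06-2X/def2-TZVP, the order is kept at ωB97M-V/def2-TZVP by 31, turned round by none and too close to call for none; this pair is one of those counted.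

Turning to a further pair of the class, the estimate of the gap at ωB97M-V/def2-TZVP is the gap at M06-2X/def2-TZVP, to within 0.7 kcal/mol in eight cases of ten; a barrier by itself moves by 2.2 kcal/mol in the median, at least twice as far as a gap (0.3 kcal/mol); how true either level is lies outside these numbers.

With 0.7 kcal/mol, the move of this pair's gap lies within the 0.7 kcal/mol that eight of ten keep; the chloro member has the lower barrier at M06-2X/def2-TZVP and at ωB97M-V/def2-TZVP alike: the order holds.

How often such an estimate holds was counted on some computed cases of the class; for further cases it may hold less often.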